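The bonds to make and break are those of `c1ccc([CH:2]=[N+:6]=[N-:3])cc1.CS[C:7]#[C:4]C>>CS[C:7]1=[C:4](C)[C@H:2](c2ccccc2)[N:6]=[N:3]1`: C2-C4 and N3-C7 form, and none breaks outright. As drawn, from left to right, this step is a 1,3-dipolar cycloaddition of a diazo compound to an alkyne. The diazo compound is a phenyl ring carrying a three-atom chain: C2 holds the phenyl ring and one hydrogen, N6 carries the formal plus charge, and N3, at the end of the chain, carries the formal minus charge. The alkyne has a triple bond between C4 and C7, with a methyl group on C4 and a methylthio group, joined through its sulfur, on C7. C2-N6 drops to a single bond. C4-C7 goes from a triple to a double bond. The product is a five-membered ring of C2, C4, C7, N3 and N6, and it carries no formal charges. In that ring the methylthio group stands on the carbon next to N3, and the methyl group on the carbon next to C2. C2 ends with four single bonds, to N6, C4, the phenyl ring and its hydrogen, and is drawn as a stereocentre.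

The geometries are those optimised in the gas phase, and a solvent model enters by single-point energies on them; the level is B3LYP-D3(BJ)/def2-SVP throughout, and the kind of energy is electronic; barriers are heights above the separated molecules. From a conductor-like polarizable continuum model of acetonitrile to the SMD (solvation model based on density) continuum model of acetonitrile this step's barrier goes from 13.6 kcal/mol to 13.5 kcal/mol, and the shift is -0.1 kcal/mol. Across the 520 steps counted in this class, the same change of model shifts the barrier by -0.8 kcal/mol in the median, and by -1.3 kcal/mol to -0.2 kcal/mol in eight of ten; this step is one of the counted; it lies above that span. For a further step that belongs to this class, take 0.8 kcal/mol off the value in the conductor-like model of acetonitrile, and the result estimates that step's barrier in the SMD model of acetonitrile, the margin being 0.6 kcal/mol (so far does the span reach from its median); what the margin covers is the shift's spread among the counted steps, not a model's error; with 0.6 kcal/mol of margin on 0.8 kcal/mol, eight cases of ten share the sign of the shift, while its size runs from -1.3 kcal/mol to -0.2 kcal/mol. With this step's own numbers the rule reads 13.6 kcal/mol less 0.8 kcal/mol, or 12.8 kcal/mol; the calculation in the SMD model of acetonitrile gives 13.5 kcal/mol; the two lie 0.7 kcal/mol apart, outside the margin; with nothing taken off the gap would be 0.1 kcal/mol: on this step the rule does worse than leaving the barrier as it is.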